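I put the two reactions down: `[H]/N=[CH:10]/[CH:11](C)[C:3](C)=[C:5]=C>>[H]/N=[CH:10]/[C:5](=C)/[C:3](C)=[CH:11]/C` and then `[H]/N=[C:1]1\C[CH2:8][C:2]1=O>>[H]/N=[CH:1]\C[CH:8]=[C:2]=O`. Which of them has the higher barrier, the shift of an imine carbon across an allene or the opening of a four-membered ring by a hydrogen that goes from carbon to carbon, and is the gap between them the same size in electronic energy and in free energy?

I take the first reaction apart. The reactant is `[H]/N=[CH:10]/[CH:11](C)[C:3](C)=[C:5]=C`. It is an open chain. At one end sits an imine whose nitrogen carries a hydrogen. The imine carbon is C10, and it carries a hydrogen too. C10 is bonded to C11. C11 is a saturated carbon with one hydrogen and one methyl group. Then comes C3. C3 bears a methyl group and opens an allene. C5 is the middle carbon of the allene, double-bonded on both sides. An unlabelled methylene end closes the chain. I commit to the connectivity: imine, saturated carbon, allene. I count the bonds to hydrogen while I am here. One on nitrogen, one on C10, one on C11, three on each methyl group, two on the methylene end. Eleven.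

Now the product, `[H]/N=[CH:10]/[C:5](=C)/[C:3](C)=[CH:11]/C`. C10 is still the imine carbon, but its carbon neighbour is now C5. I read off the changes. C5-C10 forms. C10-C11 breaks. C5-C3 drops to a single bond. C3-C11 rises to a double bond. The imine group has left C11 and landed on C5, with C3 between them. The reacting atoms C10, C11, C3 and C5 form a ring of four at the saddle point. The methylene end keeps its double bond to C5. What is new is a diene: C5 with its methylene, C3 with C11, and a single bond joining the two. The imine hangs on C5. What is gone is the allene, and the saturated carbon with it. Every hydrogen stays on the atom that held it.

I turn to the second reaction. The reactant is `[H]/N=[C:1]1\C[CH2:8][C:2]1=O`. The molecule is a ring of four carbons. C1 is an imine carbon in the ring, and its nitrogen stands outside the ring with a hydrogen on it. C2 is a ketone carbon, bonded directly to C1. C8 is a methylene next to C2, and H8 is one of its two hydrogens. An unlabelled methylene links C8 back to C1. Bonds to hydrogen: one on nitrogen, two on C8, two on the other methylene. Five.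

The product is `[H]/N=[CH:1]\C[CH:8]=[C:2]=O`. C2-C1 breaks, and the ring is open. C8-H8 breaks. C1-H8 forms. C8-C2 rises to a double bond. C2 keeps its oxygen and is now double-bonded on both sides: a ketene. C1 holds the former H8 and is an imine carbon with a hydrogen. The reacting atoms C1, C2, C8 and H8 form a ring of four at the saddle point.

I set the drawings next to each other. Both molecules carry an imine with a hydrogen on nitrogen. In both, the imine carbon is one of four reacting atoms. Both involve a carbon with two double bonds: the first reaction uses one up, the second reaction makes one. The differences are plain too. One molecule is a chain, the other a ring. One has oxygen, the other has none. One has two methyl groups, the other has none. In one a carbon group migrates, in the other a hydrogen does. Reading the two lists of changing bonds side by side, in the second reaction a hydrogen is among the atoms whose bonds form or break, in the first reaction none is; both start from one molecule and end as one.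

Each barrier is counted from the minimum at the reactant end of the path; all stand at ωB97M-V/def2-TZVP on geometries from B3LYP-D3(BJ)/def2-SVP in the gas phase. Temperature 298.15 K; zero-point and thermal terms from a frequency calculation at B3LYP-D3(BJ)/def2-SVP. For the first reaction, in kcal/mol: 73.7 in electronic energy, 70.9 with zero-point energy, 70.6 as an enthalpy, 72.1 as a free energy (harmonic, 1 atm), 71.6 as a free energy (low modes after Grimme, 1 M). The barrier of the second reaction, kind by kind, in kcal/mol: 78.6 (electronic energy), 74.5 (with zero-point energy), 74.5 (enthalpy), 74.7 (free energy, harmonic, 1 atm), 74.5 (free energy, low modes after Grimme, 1 M). A move of the standard state from 1 atm to 1 M changes neither free-energy barrier: one species goes in and one saddle point comes out in each reaction. Apart from the standard state, the last step moves the first reaction's barrier by about -0.6 and the second's by about -0.1 kcal/mol: the low modes' treatment after Grimme.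

For the carbon shift across the allene, -2.8 kcal/mol is the first reaction's zero-point step; the 2,894 reactions from one molecule with no hydrogen among the atoms whose bonds form or break, whose changing bonds close a ring of four, have a median of -1.9, with the first tenth at -3.3 and the last at -0.8 kcal/mol: it lies between the two tenths. Where H8 goes from C8 to C1, the second reaction's zero-point step, -4.1 kcal/mol, lies between the first and the last tenth of the 830 reactions from one molecule, where a hydrogen goes from carbon to carbon: median -3.7, first and last tenth -5.2 and -2.7 kcal/mol. Carbon shift beside hydrogen shift, zero-point energy shifts the second reaction's barrier by -4.1 and the first reaction's by -2.8 kcal/mol; 1.3 kcal/mol lies between the two steps, and the lower one is the second reaction's. Counting off the drawings gave me eleven bonds to hydrogen in the chain and five in the ring, and above 2,500 cm-1 the first reaction has eleven modes in the reactant and eleven at the saddle point, the second five and four; in both the first count equals the number of bonds to hydrogen atoms. With C8-H8 the bond to hydrogen that breaks in the ring opening, the modes above 2,500 cm-1 move the first reaction's barrier by +0.2 and the second's by -4.5 kcal/mol: the second reaction's part is the lower by 4.7 kcal/mol; all other modes together move the first's by -3.0 and the second's by +0.4 kcal/mol. Hydrogen shift against carbon shift once again: the zero-point step is the lower where a hydrogen is among the atoms whose bonds form or break, as in 79 of 100 pairs of this kind. The modes above 2,500 cm-1 are the stretches of the bonds to hydrogen; in the second reaction the hydrogen whose bond breaks has no such stretch at the saddle point, and that stretch's zero-point energy comes off the barrier. Now the allene imine and the four-membered ring, back at my opening question: the second reaction's barrier is the higher in both: by 4.9 kcal/mol in electronic energy and by 2.9 kcal/mol in free energy (low modes after Grimme, 1 M), a gap narrower by 2.0 kcal/mol.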